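`CC(C)[N+:7](C)([O-:3])[C:9](C)(C)C`

On the nitrogen N7 of `CC(C)[N+:7](C)([O-:3])[C:9](C)(C)C>>CC(C)[N:7](C)[O:3][C:9](C)(C)C` sit four substituents: a methyl group, an isopropyl group, a tert-butyl group attached through its carbon C9, and the oxygen O3. A carbon-oxygen bond forms and a carbon-nitrogen bond breaks: this step and the other members of its class, steps that start from one molecule, taken from a public data set and computed anew, share this pattern of bonds. The class takes in which changing bonds share an atom and leaves out all else in a structure; in size the members go up to 10 non-hydrogen atoms.

The reactant is an amine oxide: N7 is drawn with a plus charge and O3, which has no other partner, with a minus charge, so the molecule is neutral overall. C9 is a quaternary carbon: three methyl groups and N7 make up its four bonds, and it carries no hydrogen. The isopropyl group is joined to N7 through its methine carbon, which carries one hydrogen. Nothing in the drawing is a ring, and every bond between heavy atoms is a single bond, with no alkene or carbonyl group anywhere in the molecule. The two changing bonds share C9, and their other ends, N7 and O3, are neighbours in the reactant. The step carries the tert-butyl group from one neighbour to the other: the C9-N7 bond breaks and the C9-O3 bond forms in the same step. One molecule goes in and one comes out, an isomer of the reactant. The product is a hydroxylamine ether in which the new C9-O3 bond gives O3 the tert-butyl group and a second single bond, N7 bears three substituents, and both formal charges are gone.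

Gas phase, electronic energies, barriers from the minimum at the reactant end of the path; the geometries come from B3LYP-D3(BJ)/def2-SVP. +2.9 kcal/mol: by so much this step's barrier moves from B3LYP-D3(BJ)/def2-SVP, 49.7 kcal/mol, to ωB97M-V/def2-TZVP, 52.6 kcal/mol. In its class, 145 steps computed alike, the same change comes to +0.6 kcal/mol in the median and to between -2.4 kcal/mol and +2.8 kcal/mol in eight of ten: this step lies over the upper end of that span. The class's median move, +0.6 kcal/mol, is smaller than the allowance, so it is the allowance that counts; what carries over to a next step computed alike is the barrier at B3LYP-D3(BJ)/def2-SVP plus the class's median, with an allowance of 3.0 kcal/mol, as an estimate of the barrier at ωB97M-V/def2-TZVP: the sum lay that near in eight of ten or more of the steps counted. If nothing is added, this step's barrier at B3LYP-D3(BJ)/def2-SVP is 2.9 kcal/mol off the one at ωB97M-V/def2-TZVP; adding the median gives 50.3 kcal/mol and leaves 2.3 kcal/mol: within the allowance; the allowance is the longer of the span's two sides from the median, so a step beyond the end nearer the median can still lie within the allowance. The 145 steps counted include this step.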